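How high is the barrier for `[H]/N=[CH:8]/[CH:2]=[N:5]/N>>N=[C:8]=[CH:2][NH:5]N`, and what does the transition state of this hydrogen shift look like?

On seeing these structures, the forecaster thought of a hydrogen shift across a conjugated backbone. Let us read the drawing with that thought in mind. In the reactant, C8 carries H8 and a terminal imine nitrogen. C2 links C8 to N5, and N5 carries an amino group and is doubly bonded to C2. In the product, the former H8 stands on N5, and C8 is doubly bonded both to its terminal nitrogen and to C2. N5-H8 forms and C8-H8 breaks. C2-C8 rises to a double bond, and C2-N5 drops to a single bond. Only one atom, C2, separates C8 from N5, and at the transition state the reacting atoms form a ring of four atoms.

Now follow the forecaster's reasoning, which used only this much. The forecaster pictured H8 bridging C8 and N5 in that small ring. It reasoned that no orbital pathway would let the hydrogen keep good overlap with both ends at once. It concluded that the barrier would be high for that reason. The forecaster judged that the substituents would do little to help.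

The same reasoning went on to the look of the transition state. The forecaster expected the product to trade a conjugated diimine for a cumulated system of double bonds. It thought the amino group on N5 would lose its conjugation, and it expected the reaction to run uphill. The forecaster argued that an uphill product should put the transition state past the midpoint, and it concluded that the saddle point would be late.

For the lengths, the forecaster reasoned that the carbon and nitrogen ends could not approach the hydrogen in a straight line. It expected both partial bonds to be long compared with normal bonds. The forecaster pictured C8-H8 as stretched considerably and N5-H8 as fairly short already.

Now we can turn to the calculation and take one item at a time. One convention applies from here on: energies are given in electronic energy at ωB97M-V/def2-TZVP//B3LYP-D3(BJ)/def2-SVP in the gas phase, unless something else is named, and a barrier is counted from the minimum at the reactant end of the path. Begin with the overall energy change, where the calculation arrives at a reaction energy of 24.6 kcal/mol in electronic energy between the minima at the two ends of the path at ωB97M-V/def2-TZVP//B3LYP-D3(BJ)/def2-SVP in the gas phase. Along the way from reactant to product, the path has a single stage.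

You asked about the height, and it can be read at three levels of theory on the same structures. Keeping the structures of the saddle point and of the minima on both sides as B3LYP-D3(BJ)/def2-SVP gave them, the barrier in electronic energy above the minimum at the reactant end of the path in the gas phase is 72.9 kcal/mol at B3LYP-D3(BJ)/def2-SVP, 77.0 kcal/mol at M06-2X/def2-TZVP and 76.1 kcal/mol at ωB97M-V/def2-TZVP. The blind forecast of 64.0 kcal/mol for the barrier in electronic energy above the minimum at the reactant end of the path at ωB97M-V/def2-TZVP//B3LYP-D3(BJ)/def2-SVP in the gas phase lies 12.1 kcal/mol under the calculated value.

Next comes the geometry, taking the two bonds to the migrating hydrogen one at a time. The carbon side begins with C8-H8 measuring 1.11 Å at the reactant end of the path, and next comes C8-H8 measuring 1.56 Å at the transition state. The forecast of 1.42 Å for C8-H8 is 0.14 Å shorter than the calculated value. On the nitrogen side, the calculation has N5-H8 measuring 1.02 Å at the product end of the path and N5-H8 measuring 1.32 Å at the transition state. The forecast of 1.34 Å for N5-H8 is 0.02 Å longer than the calculated value and counts as a hit.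

That leaves your second question, the look of the transition state, and for it we need charges and bond orders. Here charges are IAO charges and bond orders are Wiberg bond orders in the IAO basis, at B3LYP-D3(BJ)/def2-SVP. Following the migrating atom, the calculation has H8 with a charge of 0.11 e at the reactant end of the path and H8 with a charge of 0.13 e at the transition state. The atom it leaves shows C8 with a charge of 0.04 e at the reactant end of the path and C8 with a charge of -0.02 e at the transition state. The atom that receives it shows N5 with a charge of -0.13 e at the reactant end of the path and N5 with a charge of -0.14 e at the transition state.

Now the bonds themselves. The two bonds to the hydrogen stand at an N5-H8 bond order of 0.49 and a C8-H8 bond order of 0.35. The backbone shows a C2-C8 bond order of 1.41 and a C2-N5 bond order of 1.37. How far have the bonds to the hydrogen come? N5-H8 has covered 54% of the way to its product bond order, and C8-H8 has covered 62% of the way to its product bond order. The two forming and breaking bonds have made 58% of their change in bond order on average, with a synchronicity of 0.93 at the transition state. The blind forecast that the transition state would be late does not hold: the saddle point is central.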